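A methyl group on one ring carbon, an exocyclic carbonyl oxygen on the other ring carbon and an aryl group on a ring nitrogen are what sit at the reacting atoms of `CCC(=O)c1cccc(-[n:7]2[n:3][c:4](C)[o:8][c:9]2=O)c1>>CCC(=O)c1cccc([N-:7][N+:3]#[C:4]C)c1.O=[C:9]=[O:8]`. The step drawn here, read from left to right, is a loss of carbon dioxide from a 1,3,4-oxadiazol-2(3H)-one to a nitrile imine.

The reactant is a single neutral molecule with two rings. Its five-membered ring runs from N7 through N3, C4, O8 and C9 and closes back on N7, which gives it two adjacent nitrogens, one oxygen and two carbons. As drawn, N3 and C4 share a double bond. C4 carries the methyl group and is joined to O8. C9 stands between O8 and N7 and carries the exocyclic oxygen as a carbonyl group. N7 bears no hydrogen: its third bond goes to a benzene ring. That benzene ring carries a propanoyl group, a ketone with an ethyl chain, meta to N7. The ketone, the ethyl chain and the benzene ring appear unaltered on the product side.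

Two ring bonds break in this step: C4-O8 and N7-C9. The five-membered ring is gone, and two molecules stand on the right of the arrow. C9-O8 rises to a double bond, and C9, with O8 and the exocyclic oxygen, ends as carbon dioxide. The other product is an open chain. C4-N3 rises to a triple bond, with the methyl group still on C4. N3 now bears a formal positive charge, and N7, still carrying its aryl group, bears a formal negative charge.

The geometries come from B3LYP-D3(BJ)/def2-SVP; the barriers, electronic energies in the gas phase, count from the reactant at its lowest located minimum. This step's barrier reads 53.6 kcal/mol at B3LYP-D3(BJ)/def2-SVP and 51.0 kcal/mol at B3LYP-D3(BJ)/def2-TZVP, a move by -2.6 kcal/mol. In its class, 35 steps computed alike, the same change comes to -2.8 kcal/mol in the median and to between -3.3 kcal/mol and -2.5 kcal/mol in eight of ten: this step lies inside that span. A next step of this class computed alike: its barrier at B3LYP-D3(BJ)/def2-SVP plus the class's median, give or take 0.5 kcal/mol, is what to expect at B3LYP-D3(BJ)/def2-TZVP: it held in eight of ten or more of these steps. On this step itself 53.6 kcal/mol with the median added gives 50.8 kcal/mol, 0.2 kcal/mol from the 51.0 kcal/mol at B3LYP-D3(BJ)/def2-TZVP: within that allowance.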